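Open to the forecaster were the drawn structures and the list of bonds that change; closed to the forecaster was every number of the calculation. The reaction as drawn is `C/[C:5](CC#N)=[S+:6]\[O-:9].C[C:1]#[C:8]Br>>C[C@@:5]1(CC#N)[S:6][O:9][C:8](Br)=[C:1]1C`. The step drawn here, read from left to right, is a 1,3-dipolar cycloaddition of a sulfine (a thiocarbonyl oxide) to an alkyne. Partner A is `C/[C:5](CC#N)=[S+:6]\[O-:9]`, which bears C5, S6 and O9, and partner B is `C[C:1]#[C:8]Br`, which bears C1 and C8. In partner A, C5 carries a methyl group and a cyanomethyl group and is doubly bonded to S6, and S6 carries O9, with a formal positive charge on sulfur and a formal negative charge on oxygen. In partner B, a triple bond joins C1, which bears a methyl group, to C8, which bears bromine. Two bonds form, C5-C1 and O9-C8, and these close a ring of five atoms: C5, S6, O9, C8 and C1. C5-S6 drops to a single bond, and C1-C8 remains as a double bond in the product.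

The forecaster reasoned that the two ends of the dipole would differ. It expected C5 to be the softer, more nucleophilic end and O9 to be the less willing donor, but was probably mistaken about the nucleophilic end, which in a sulfine is normally the oxygen. The methyl group on C1 was thought to help C1 accept that supposed carbon nucleophile. The bromine on C8 should stabilise a partial charge building at C8 during an uneven approach. From this the forecaster concluded that the C5-C1 bond would be clearly further advanced at the transition state than the O9-C8 bond. It expected the O9-C8 distance to be noticeably longer than the C5-C1 distance. The forecaster argued that bending the linear alkyne unit would cost energy. The quaternary centre forming at C5 was thought to slow the approach. It expected the barrier to carry both of these costs. It reasoned that the reaction would release energy and that the ring closure would need both partners to bend. The forecaster concluded that the transition state would be central.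

The path runs in one stage. The optimised structure has C5-C1 at 2.33 Å at the transition state. The forecast of 2.20 Å for C5-C1 is 0.13 Å shorter than the calculated value and counts as a hit. The same structure has O9-C8 at 2.12 Å. For this carbon-oxygen contact, the forecast of 2.50 Å for O9-C8 is 0.38 Å longer than the calculated value. The forecast that O9-C8 would be longer than C5-C1 does not hold. Once the ring stands, the calculation has C5-C1 at 1.53 Å at the product end of the path and O9-C8 at 1.35 Å.

Distances alone leave open how far each bond has changed. By bond order is meant the Wiberg bond order in the IAO basis, by charge the IAO charge, at B3LYP-D3(BJ)/def2-SVP. The bond order of C5-C1 at the transition state, 0.30, and that of O9-C8, 0.29, are about the same. The forming bonds are thus more evenly advanced than forecast, without the clear lead expected for C5-C1. Among the bonds already present, the optimised structure has a C5-S6 bond order of 1.31 at the transition state, a C1-C8 bond order of 2.40 and an S6-O9 bond order of 1.16. On average the two forming bonds stand at 29% of their change in bond order, and the structure has a synchronicity of 0.94 at the transition state. On the position of the saddle point along the path, the blind forecast that the transition state would be central does not hold: the transition state is early.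

The energetics now come in, and the level is ωB97M-V/def2-TZVP//B3LYP-D3(BJ)/def2-SVP in the gas phase and the energies are given in enthalpy, unless something else is named; a barrier is counted from the complex of the two partners. The overall energy change is a -48.5 kcal/mol reaction energy in enthalpy between the minima at the two ends of the path at ωB97M-V/def2-TZVP//B3LYP-D3(BJ)/def2-SVP in the gas phase. Turning to the frontier orbitals, the gap from the HOMO of partner A to the LUMO of partner B at B3LYP-D3(BJ)/def2-SVP, 7.4 eV, is larger than the gap from the HOMO of partner B to the LUMO of partner A at B3LYP-D3(BJ)/def2-SVP, 4.5 eV. On the cost of distorting the two partners, the electronic distortion energy of partner A at B3LYP-D3(BJ)/def2-SVP in the gas phase, 14.6 kcal/mol, and that of partner B, 14.1 kcal/mol, are about the same. With the interaction term included, the 14.6 kcal/mol of electronic energy to distort partner A, the 14.1 kcal/mol of electronic energy to distort partner B and the electronic interaction energy of -11.2 kcal/mol between them add up to the barrier of 17.5 kcal/mol in electronic energy above the separated molecules at B3LYP-D3(BJ)/def2-SVP in the gas phase. The calculation arrives at a 28.9 kcal/mol barrier in enthalpy above the complex of the two partners at ωB97M-V/def2-TZVP//B3LYP-D3(BJ)/def2-SVP in the gas phase. The blind forecast of 22.0 kcal/mol for the barrier in enthalpy above the complex of the two partners at ωB97M-V/def2-TZVP//B3LYP-D3(BJ)/def2-SVP in the gas phase lies 6.9 kcal/mol under the calculated value.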